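Let us start from what is on the board: `CC[C:9]#[N+:6][N-:1]C.C[C:5](C1CC1)=[CH2:7]>>CC[C:9]1=[N:6][N:1](C)[C@@:5](C)(C2CC2)[CH2:7]1`. On the left, C9 carries an ethyl group and N1 a methyl group, with N6 between them. N6 bears the formal plus charge and N1 the formal minus charge. In the other molecule, C5 carries a methyl group and a cyclopropyl group and has no hydrogen, while C7 is the methylene end, with two hydrogens. The cyclopropyl group stands on C5 on both sides of the arrow, its three-membered ring intact.

The step drawn here, read from left to right, is a 1,3-dipolar cycloaddition of a nitrile imine to an alkene.

Reading across the arrow, two bonds form: C9-C7 closes at one end and N1-C5 at the other. C7-C5 drops to a single bond. C9-N6 is drawn triple on the left and double on the right. The product holds a ring of five atoms: C9, N6, N1, C5 and C7. C5 is now a stereocentre.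

The saddle point and the minima on both sides are optimised at B3LYP-D3(BJ)/def2-SVP, and at that saddle point the reacting atoms form a ring of five atoms. Every other level is a single point on those structures, and we have two of them. How high is the saddle point over the separated molecules at the geometry's own level? What do the two further levels give for this saddle point? And what do all three give for the step as a whole?

What follows is electronic energy at B3LYP-D3(BJ)/def2-SVP in the gas phase, with each barrier counted from the separated molecules, wherever nothing else is named. The optimised saddle point has a barrier that comes to 2.1 kcal/mol above the separated molecules, in electronic energy at B3LYP-D3(BJ)/def2-SVP in the gas phase. We take the single points in turn. The calculation returns a barrier that comes to 10.1 kcal/mol above the separated molecules, in electronic energy at B3LYP/6-31G(d)//B3LYP-D3(BJ)/def2-SVP in the gas phase. The remaining single point brings a barrier that comes to 7.6 kcal/mol above the separated molecules, in electronic energy at M06-2X/def2-TZVP//B3LYP-D3(BJ)/def2-SVP in the gas phase.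

The right side of the board comes next. For the whole step we compute a -64.1 kcal/mol reaction energy between the separate, relaxed molecules of the two sides, in electronic energy at B3LYP-D3(BJ)/def2-SVP in the gas phase. The first single point returns a -54.1 kcal/mol reaction energy between the separate, relaxed molecules of the two sides, in electronic energy at B3LYP/6-31G(d)//B3LYP-D3(BJ)/def2-SVP in the gas phase. The second brings a -65.6 kcal/mol reaction energy between the separate, relaxed molecules of the two sides, in electronic energy at M06-2X/def2-TZVP//B3LYP-D3(BJ)/def2-SVP in the gas phase.

Back to the saddle point: what separates the levels on this one barrier? With B3LYP-D3(BJ)/def2-SVP as the reference, B3LYP/6-31G(d)//B3LYP-D3(BJ)/def2-SVP gives a barrier, counted from the separated molecules, that is 8.0 kcal/mol higher, in electronic energy in the gas phase. Next, with B3LYP-D3(BJ)/def2-SVP as the reference, M06-2X/def2-TZVP//B3LYP-D3(BJ)/def2-SVP gives a barrier, counted from the separated molecules, that is 5.5 kcal/mol higher, in electronic energy in the gas phase.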